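`O=[C:1]=[C:4](F)F.Cl[C:6]#[CH:3]>>O=[C:1]1[C:4](F)(F)[C:6](Cl)=[CH:3]1`

`O=[C:1]=[C:4](F)F.FC(F)(F)[C:6]#[CH:3]>>O=[C:1]1[C:4](F)(F)[C:6](C(F)(F)F)=[CH:3]1`

The two reactions shown share their class: either one, taken from left to right as drawn, is a [2+2] cycloaddition of a ketene with an alkyne to a cyclobutenone.

Single change between the two structures: the group on C6, chloro in the chloro member, trifluoromethyl in the trifluoromethyl member. Left-hand side of each reaction: two separate molecules. One is the ketene, with oxygen on C1, a double bond C4-C1, and two fluorines on C4. The other is the alkyne, with a hydrogen on C3, a triple bond C3-C6, and the varied group on C6. Right-hand side: one molecule, a four-membered ring carrying a carbonyl group, with the two fluorines on the ring carbon next to the carbonyl carbon.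

Two bonds form, C4-C6 and C1-C3. No link between two atoms is gone entirely. C4-C1 drops to a single bond. C3-C6 is drawn triple on the left-hand side and double on the right-hand side.

Where the group sits: directly on C6 on each side, so on an atom whose bonds change. The chloro member attaches it through chlorine, the trifluoromethyl member through the group's carbon. In the ring, C6 holds the group, the new bond to C4 and the double bond to C3.

The reaction energies compared are electronic ones, from the single level B3LYP-D3(BJ)/def2-SVP; either member's reaction energy is a difference between the separate, relaxed molecules of the two sides: right-hand side less left-hand side; the structures of reactants and products were optimised once, in the gas phase, and both media use them; which member has the lower, that is the more negative, reaction energy is said only for differences above 1.0 kcal/mol. The trifluoromethyl member's reaction energy in the gas phase amounts to -73.4 kcal/mol, the chloro member's to -78.0 kcal/mol, so that the chloro member lies 4.6 kcal/mol lower. The trifluoromethyl member has a reaction energy of -74.4 kcal/mol in a conductor-like polarizable continuum model of acetonitrile, the chloro member one of -79.2 kcal/mol; the difference comes to 4.8 kcal/mol, and the lower value belongs to the chloro member. Run the chloro member's reaction forwards and the trifluoromethyl member's backwards, on paper: the energy of that exchange is the chloro member's reaction energy less the trifluoromethyl member's. From the gas phase to the conductor-like model of acetonitrile, -1.0 kcal/mol is the shift of the trifluoromethyl member's reaction energy and -1.2 kcal/mol that of the chloro member's; the difference between the two changes by 0.2 kcal/mol, from -4.6 kcal/mol to -4.8 kcal/mol. In this class, where 63 pairs of 55 reactions are counted, the median shift of a reaction energy is 0.8 kcal/mol in size, the median change of a difference 0.6 kcal/mol; eight in ten differences change by 1.8 kcal/mol or less; of 57 pairs with a lower member in the gas phase, that member is still the lower in the conductor-like model of acetonitrile in 54, the other one in none, and the call is too close in 3; this pair is part of that count. Given a further pair from this class, the difference in the gas phase is kept as the estimate in the conductor-like model of acetonitrile, with 1.8 kcal/mol either way covering eight cases out of ten; the ranking is kept in 54 of 57 ranked pairs; for a single reaction energy the median shift is 0.8 kcal/mol, above the difference's 0.6 kcal/mol yet under two times that; the 1.8 kcal/mol reflects how the differences scatter, not how accurate the continuum model is. In this pair the difference changes by 0.2 kcal/mol, within the rule's 1.8 kcal/mol; and the chloro member keeps the lower reaction energy from the gas phase to the conductor-like model of acetonitrile.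

How often such an estimate holds was counted on some computed cases of the class; for further cases it may hold less often.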